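In the step `C[C:4](/[CH:3]=[N:2]/c1ccc(-c2ccccn2)cc1)=[N+:6]=[N-:7]>>C[c:4]1[cH:3][n:2](-c2ccc(-c3ccccn3)cc2)[n:7][n:6]1`, C4 carries a methyl group and the diazo unit, whose terminal nitrogen is N7. C3, next to it, bears one hydrogen and is double-bonded to the imine nitrogen N2. N2 carries a phenyl ring, and the position opposite N2 on that ring holds a pyridyl ring. As drawn, from left to right, this step is a ring closure of an alpha-diazoimine to a 1,2,3-triazole. N2 and N7 stand at the two ends of the chain N7, N6, C4, C3, N2. The one new bond is N2-N7, and no bond breaks. The triazole on the right holds a five-membered ring, with the methyl group and the aryl group still in place.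

From these structures the forecaster reasoned that N7 would act as an electrophile and N2 as a nucleophile. It reasoned that the lone pair on N2 would point toward N7 once the chain lay planar. The forecaster thought that the aryl ring would draw on that lone pair and raise the climb somewhat. Closure should need mainly a planarization and an approach of the two ends, so it should come easily. The forecaster reasoned that a diazo compound would be rich in energy and that the product would gain a strongly bonded aromatic ring, so the step should run downhill.

How high is the saddle point? Barriers are counted from the minimum at the reactant end of the path; unless something else is named they are given in electronic energy, in the gas phase, at ωB97M-V/def2-TZVP//B3LYP-D3(BJ)/def2-SVP. The closure meets a barrier in electronic energy above the minimum at the reactant end of the path at ωB97M-V/def2-TZVP//B3LYP-D3(BJ)/def2-SVP in the gas phase that comes to 8.9 kcal/mol. The blind forecast of 12.0 kcal/mol for the barrier in electronic energy above the minimum at the reactant end of the path at ωB97M-V/def2-TZVP//B3LYP-D3(BJ)/def2-SVP in the gas phase came out 3.1 kcal/mol too high.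

What else does the calculation hold on this climb? With the saddle point and the minima on both sides kept as optimised at B3LYP-D3(BJ)/def2-SVP, the barrier in electronic energy above the minimum at the reactant end of the path in the gas phase comes to 6.6 kcal/mol at B3LYP-D3(BJ)/def2-SVP, 10.6 kcal/mol at M06-2X/6-311+G(d,p), 6.8 kcal/mol at PBE0-D3(BJ)/def2-SVP, 8.1 kcal/mol at ωB97X-D/def2-SVP and 8.9 kcal/mol at ωB97M-V/def2-TZVP. Going from B3LYP-D3(BJ)/def2-SVP to M06-2X/6-311+G(d,p)//B3LYP-D3(BJ)/def2-SVP, in electronic energy in the gas phase, raises the barrier, counted from the minimum at the reactant end of the path, by 4.0 kcal/mol. In the same comparison, going from B3LYP-D3(BJ)/def2-SVP to PBE0-D3(BJ)/def2-SVP//B3LYP-D3(BJ)/def2-SVP, in electronic energy in the gas phase, moves the barrier, counted from the minimum at the reactant end of the path, by 0.2 kcal/mol, which counts as about the same. Last in this comparison, going from B3LYP-D3(BJ)/def2-SVP to ωB97X-D/def2-SVP//B3LYP-D3(BJ)/def2-SVP, in electronic energy in the gas phase, raises the barrier, counted from the minimum at the reactant end of the path, by 1.5 kcal/mol.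

From the saddle point the path runs on to the triazole. The closure carries a -21.0 kcal/mol reaction energy in electronic energy between the minima at the two ends of the path at B3LYP-D3(BJ)/def2-SVP in the gas phase. The same two minima show a -26.2 kcal/mol reaction energy in electronic energy between the minima at the two ends of the path at ωB97M-V/def2-TZVP//B3LYP-D3(BJ)/def2-SVP in the gas phase. The blind forecast of -42.0 kcal/mol for the reaction energy in electronic energy between the minima at the two ends of the path at ωB97M-V/def2-TZVP//B3LYP-D3(BJ)/def2-SVP in the gas phase came out 15.8 kcal/mol too low.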